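`N#CC[N:3]=[N+:8]=[N-:5].C1CC1[CH:1]=[CH2:2]`

Student: How high is the barrier when this azide adds to the vinylcyclopropane, and what number do I get at each level of theory?

Tutor: Look at the ring in which the bonds change. At the saddle point the reacting atoms C1, C2, N5, N8 and N3 form a ring of five atoms. Three of them come from the azide `N#CC[N:3]=[N+:8]=[N-:5]`, where N3 carries the cyanomethyl group, N8 is the middle nitrogen with the formal positive charge, and N5 is the terminal nitrogen with the formal negative charge. The other two come from the alkene `C1CC1[CH:1]=[CH2:2]`, where C1 bears the cyclopropyl group and C2 is the methylene end.

Now read the product, `N#CC[N:3]1[N:8]=[N:5][CH2:2][C@H:1]1C1CC1`. Two bonds form: N3-C1 is a new bond between the substituted nitrogen and the substituted carbon, and N5-C2 is a new bond between the terminal nitrogen and the methylene end. C1-C2 drops to a single bond, and so does N3-N8. The double bond left in the product lies between N8 and N5. The cyano group and the cyclopropane ring are carried through as they are drawn.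

The structures tell us which bonds change. They leave open two questions. How high is the saddle point above the two separate molecules? And how does that height depend on the level at which it is evaluated?

One convention before any number: unless something else is named, an energy here is an electronic energy at B3LYP-D3(BJ)/def2-SVP in the gas phase, and a barrier is counted from the separated molecules. The saddle point and the minima on both sides were optimised at that level, and every other level named below is a single point on those same structures.

At the level of the geometries, the result for the climb is a barrier in electronic energy above the separated molecules at B3LYP-D3(BJ)/def2-SVP in the gas phase that comes to 10.5 kcal/mol. For the whole step, from the two reactants to the ring product, the same level yields a -32.1 kcal/mol reaction energy in electronic energy between the separate, relaxed molecules of the two sides at B3LYP-D3(BJ)/def2-SVP in the gas phase.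

Now the other levels, one name after another. The first of them gives a barrier in electronic energy above the separated molecules at B3LYP/6-31G(d)//B3LYP-D3(BJ)/def2-SVP in the gas phase that comes to 16.5 kcal/mol. As for the shift, set against B3LYP-D3(BJ)/def2-SVP, B3LYP/6-31G(d)//B3LYP-D3(BJ)/def2-SVP raises the barrier, counted from the separated molecules, by 6.0 kcal/mol, both in electronic energy in the gas phase.

Next in the list we find a barrier in electronic energy above the separated molecules at PBE0-D3(BJ)/def2-TZVP//B3LYP-D3(BJ)/def2-SVP in the gas phase that comes to 13.7 kcal/mol. Here, set against B3LYP-D3(BJ)/def2-SVP, PBE0-D3(BJ)/def2-TZVP//B3LYP-D3(BJ)/def2-SVP raises the barrier, counted from the separated molecules, by 3.2 kcal/mol, both in electronic energy in the gas phase.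

The remaining level has a barrier in electronic energy above the separated molecules at ωB97X-D/def2-SVP//B3LYP-D3(BJ)/def2-SVP in the gas phase that comes to 14.5 kcal/mol. For this one, set against B3LYP-D3(BJ)/def2-SVP, ωB97X-D/def2-SVP//B3LYP-D3(BJ)/def2-SVP raises the barrier, counted from the separated molecules, by 4.0 kcal/mol, both in electronic energy in the gas phase.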